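Start with the drawing and what sits on the carbons that react: `O=c1o[cH:4][cH:9][cH:3][c:8]1C(F)(F)F.c1coc([C:2]#[CH:7])c1>>O=C1O[C@H:4]2[CH:9]=[CH:3][C@:8]1(C(F)(F)F)[C:2](c1ccco1)=[CH:7]2`. As drawn, from left to right, this step is a Diels-Alder reaction of a 2-pyrone with an alkyne.

In the pyrone, C8 carries the trifluoromethyl group, has the ring carbonyl carbon as its neighbour and bears no hydrogen. At the other end of the four-carbon stretch, C4 carries one hydrogen and is bonded to the ring oxygen. Between them stand C3 and C9, each with one hydrogen. Written with alternating bonds, the six-membered ring has C8-C3 and C9-C4 as double bonds and C3-C9 as a single bond.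

The alkyne is a terminal one. C2 carries a furan ring, attached through the ring carbon next to the furan oxygen, and C7 carries one hydrogen. C2-C7 is the triple bond.

Two bonds form. C8-C2 joins the carbon with the trifluoromethyl group to the carbon with the furan ring, and C4-C7 joins the carbon on the ring oxygen to the alkyne carbon with the hydrogen. In the same step, C8-C3 drops to a single bond, C9-C4 drops to a single bond and C3-C9 rises to a double bond. C2-C7 ends as a double bond.

The product has a new six-membered carbon ring made of C8, C3, C9, C4, C7 and C2, and the ring ester link now spans C8 and C4 as a bridge. C8 is now a quaternary carbon, bearing the trifluoromethyl group, the carbonyl carbon, C3 and C2. C4 bears the ring oxygen, one hydrogen, C9 and C7.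

Barriers from the separated molecules, in electronic energy, in the gas phase, on geometries optimised at B3LYP-D3(BJ)/def2-SVP. The barrier of this step: 22.2 kcal/mol at B3LYP/def2-SVP; 12.9 kcal/mol at B3LYP-D3(BJ)/def2-SVP; the move, -9.3 kcal/mol. The class's own record, 77 steps computed alike: a median move of -10.0 kcal/mol, eight of ten from -11.0 kcal/mol to -8.9 kcal/mol: this step lies inside that span. A next step of this class computed alike: its barrier at B3LYP/def2-SVP plus the class's median, give or take 1.1 kcal/mol, is what to expect at B3LYP-D3(BJ)/def2-SVP: it held in eight of ten or more of these steps. This step's own sum, 12.2 kcal/mol, misses its barrier at B3LYP-D3(BJ)/def2-SVP by 0.7 kcal/mol: within the allowance; without the median added the miss is 9.3 kcal/mol; this step is one of the 77 steps counted. This step's barrier is better taken from ωB97M-V/def2-TZVP, which on the same geometries gives 22.8 kcal/mol.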